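`O=[S@:2](c1ccccn1)[O:7][CH2:5][C:1]#[CH:8]`

The ring in which the bonds change has five atoms, S2, O7, C5, C1 and C8, and it can be traced in the reaction as drawn: `O=[S@:2](c1ccccn1)[O:7][CH2:5][C:1]#[CH:8]>>O=[S@@:2](c1ccccn1)([CH:8]=[C:1]=[CH2:5])=[O:7]`. As drawn, from left to right, this step is a [2,3] rearrangement of a propargyl sulfinate to an allenyl sulfone. What does the drawing itself demand? One bond forms, C8-S2, and one breaks, C5-O7. On the left, S2 carries the pyridine ring, a second oxygen and O7; O7 is joined to the methylene carbon C5, and C5 to the alkyne, whose terminal carbon C8 bears one hydrogen. On the right, C8, C1 and C5 make up the allene and O7 stands on sulfur alone, so O7-S2 rises to a double bond and C1-C5 rises to a double bond, while C8-C1 is drawn triple on one side and double on the other.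

The drawing leaves three things open. Does the new bond to sulfur build up while the old carbon-oxygen bond is still intact, or does the old bond go first? Where does charge move along the way? And what does the passage cost?

Start with the geometry. At the saddle point the ring shows 1.94 Å for C8-S2 and 1.56 Å for C5-O7 at the transition state. For comparison, the two ends offer C5-O7 at 1.43 Å at the reactant end of the path and C8-S2 at 1.80 Å at the product end of the path. Putting both bonds on one scale takes bond orders: the bond orders are of Wiberg's kind, in the IAO basis and the charges are IAO charges, at B3LYP-D3(BJ)/def2-SVP. C8-S2 has made 81% of its change in bond order at the transition state, and C5-O7 has made 21% of its change in bond order. At the transition state, C5-O7 is less advanced than C8-S2. Where, then, does the saddle point lie between the two ends? The two forming and breaking bonds have made 51% of their change in bond order on average at the transition state, and this is a central transition state. Does the motion across the saddle belong to both bonds alike? The optimised structure has a single imaginary frequency of 168i cm-1, and of the stretching of the two forming and breaking bonds in the imaginary mode, C8-S2 makes up 88%.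

Which atoms give up electrons and which take them on? For the sulfur atom, the path has S2 with a charge of 1.23 e at the reactant end of the path and then S2 with a charge of 1.64 e at the transition state. For its new partner, the path has C8 with a charge of -0.20 e at the reactant end of the path and then C8 with a charge of -0.36 e at the transition state. The departing oxygen has O7 with a charge of -0.55 e at the reactant end of the path and then O7 with a charge of -0.61 e at the transition state.

Only now comes the cost. Energies are given in electronic energy at ωB97M-V/def2-TZVP//B3LYP-D3(BJ)/def2-SVP in the gas phase, unless something else is named, and a barrier is counted from the reactant at its lowest located minimum. The reactant has to clear a barrier of 30.4 kcal/mol at ωB97M-V/def2-TZVP//B3LYP-D3(BJ)/def2-SVP in the gas phase, in electronic energy, above the reactant at its lowest located minimum. Does the surrounding medium matter for that climb? Going from the gas phase to the SMD (solvation model based on density) continuum model of acetonitrile at B3LYP-D3(BJ)/def2-SVP, in electronic energy, lowers the barrier, counted from the reactant at its lowest located minimum, by 3.1 kcal/mol. Where does the step end? It closes with a -11.1 kcal/mol reaction energy at ωB97M-V/def2-TZVP//B3LYP-D3(BJ)/def2-SVP in the gas phase, in electronic energy, between the reactant and the product, each at its lowest located minimum.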